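The diene `F[C:4]([CH:2]=[CH2:6])=[CH2:8]` carries a fluorine on C4, and its two ends are the methylene carbons C6 and C8. Its partner in one member is the aldehyde `c1cc(C[CH:3]=[O:5])ccn1`, and in the other it is `CN(C)C(=O)C[CH:3]=[O:5]`. In both aldehydes C3 is the carbonyl carbon and O5 its oxygen. A methylene joined to C3 bears the group that varies, 4-pyridyl in one member and dimethylcarbamoyl in the other. The varied group thus sits on no reacting atom, but on the neighbour of one.

What has to happen? The 4-pyridyl member, drawn with its labels, runs as `F[C:4]([CH:2]=[CH2:6])=[CH2:8].c1cc(C[CH:3]=[O:5])ccn1>>F[C:4]1=[CH:2][CH2:6][O:5][C@H:3](Cc2ccncc2)[CH2:8]1`. Two bonds form, C8-C3 and C6-O5, and a six-membered ring closes. C3-O5, C2-C6 and C4-C8 drop to single bonds, and C4-C2 rises to a double bond.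

What might the change do to the barrier? From the structures one would expect each group to reach C3 only through the saturated methylene. The forecaster reasoned that the amide carbonyl would draw electron density from C3 and make it a better partner for C8. It thought that the polar carbonyl would also stabilise the transition state. It judged that the 4-pyridyl ring would pull more weakly and that its stacking contact with the diene would offer less. The forecaster concluded that the dimethylcarbamoyl member would have the lower barrier by a small but real margin.

Unless something else is named, an energy here is an electronic energy at ωB97M-V/def2-TZVP on geometries from B3LYP-D3(BJ)/def2-SVP in the gas phase and a barrier is counted from the separated molecules. Concerning the direction of the effect, the blind forecast that the dimethylcarbamoyl member would have the lower barrier does not hold: the barrier in electronic energy above the separated molecules at ωB97M-V/def2-TZVP//B3LYP-D3(BJ)/def2-SVP in the gas phase for the 4-pyridyl member, 22.0 kcal/mol, is lower than that for the dimethylcarbamoyl member, 23.3 kcal/mol. The blind forecast of 1.5 kcal/mol for the gap by which the dimethylcarbamoyl member would lie below the other, both barriers taken in electronic energy above the separated molecules at ωB97M-V/def2-TZVP//B3LYP-D3(BJ)/def2-SVP in the gas phase, came out 2.8 kcal/mol too large. The barrier in electronic energy above the separated molecules at ωB97M-V/def2-TZVP//B3LYP-D3(BJ)/def2-SVP in the gas phase of the 4-pyridyl member lies 1.3 kcal/mol below that of the dimethylcarbamoyl member.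

What do the two transition states look like? By bond order is meant the Wiberg bond order in the IAO basis, by charge the IAO charge, at B3LYP-D3(BJ)/def2-SVP. In both members the reacting atoms form a ring of six atoms, in the endo shape. The transition state is central in both members.

The varied group hangs on the methylene at C3. The bonds to ask about are C8-C3 and then C6-O5. At the transition state of the dimethylcarbamoyl member, C6-O5 is less advanced than C8-C3.

How evenly do the two bonds change? The synchronicity at the transition state of the dimethylcarbamoyl member, 0.80, is smaller than that at the transition state of the 4-pyridyl member, 0.86. Progress and the charges on the carbons come next: the two members are about the same in the mean share of their change in bond order that the two forming bonds have made, the charge on C8, the charge on C6 and the charge on C3, all at the transition state. On the oxygen, the calculation has -0.45 e on O5 at the transition state of the 4-pyridyl member and -0.47 e on O5 at the transition state of the dimethylcarbamoyl member.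

Where does the step end? The reaction energy in electronic energy between the separate, relaxed molecules of the two sides at ωB97M-V/def2-TZVP//B3LYP-D3(BJ)/def2-SVP in the gas phase for the dimethylcarbamoyl member, -28.9 kcal/mol, and that for the 4-pyridyl member, -29.0 kcal/mol, are about the same.

For the same pair of members, the barrier in electronic energy above the separated molecules at B3LYP-D3(BJ)/def2-SVP in the gas phase for the 4-pyridyl member, 15.9 kcal/mol, is lower than that for the dimethylcarbamoyl member, 18.1 kcal/mol.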